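Question: which bonds change when this open chain closes to its ring product, and what margin belongs on the barrier of a further step of its class? In the reactant `CC(C)C[C:7]#[N+:2][CH-:3]/[C:6](C)=[N:5]/C`, C7 carries an isobutyl group, C6 a methyl group and N5 another methyl group, while C3 bears one hydrogen; the product is `CC(C)C[c:7]1[n:5](C)[c:6](C)[cH:3][n:2]1`. The step drawn here, read from left to right, is a ring closure of a C-imidoyl nitrile ylide to an imidazole. The reactant is a chain of five heavy atoms, running C7, N2, C3, C6, N5, with a positive formal charge on N2 and a negative formal charge on C3. C7 and N2 share a triple bond, and C6 and N5 share a double bond. The two ends of this chain are C7 and N5, and the new bond C7-N5 forms between them. The product is neutral, and its ring has five atoms. In a Kekulé drawing of that ring, C7-N2 is a double bond, C3-C6 rises to a double bond, and C6-N5 drops to a single bond. N5 ends up bonded to three carbons: C7, C6 and the carbon of its methyl group.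

A solvent model enters by single points alone, on the geometries optimised in the gas phase; one level serves throughout, B3LYP-D3(BJ)/def2-SVP, and the energies are electronic; as its zero a barrier has the reactant at its lowest located minimum. This step's barrier is 2.5 kcal/mol in the gas phase and 2.6 kcal/mol in a conductor-like polarizable continuum model of toluene; that makes a shift of +0.1 kcal/mol. Among the steps counted for the class, 64 in all, the shift of the barrier has +0.5 kcal/mol as its median and +0.2 kcal/mol to +0.8 kcal/mol as the span of eight in ten; this step, itself counted, lies below that span. If a further step of this class is in question, add 0.5 kcal/mol to its barrier in the gas phase to estimate the one in the conductor-like model of toluene, plus or minus 0.3 kcal/mol (so far does the span reach from its median); the margin is as wide as the shift scatters in the class and says nothing of a model's accuracy; at 0.3 kcal/mol the margin is over half of the median's 0.5 kcal/mol: the rule says which way the barrier shifts rather than how far. For the step at hand, 2.5 kcal/mol plus 0.5 kcal/mol gives 3.0 kcal/mol; the barrier computed in the conductor-like model of toluene is 2.6 kcal/mol, and that leaves 0.4 kcal/mol, outside the margin; had nothing been added, only 0.1 kcal/mol would lie between the two: this step is served better without the rule.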